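The forecaster could see the drawn structures, the bonds that change, the level and the medium, and it could see no computed number of any kind. What has to be known before anything else is what stands on the page: `CC[N+:2](=[CH2:6])[O-:8].C/[CH:1]=[CH:4]/C1OCCO1>>CC[N:2]1[CH2:6][C@@H:1](C)[C@H:4](C2OCCO2)[O:8]1`. As drawn, from left to right, this step is a 1,3-dipolar cycloaddition of a nitrone to an alkene. Partner A is `[CH2:6]=[N+:2]([O-:8])CC`, which bears N2, C6 and O8, and partner B is `C/[CH:1]=[CH:4]/C1OCCO1`, which bears C1 and C4.

Reading the labels, C6 is a methylene end bonded to N2, which carries the ethyl group and O8. N2 bears the formal positive charge and O8 the formal negative one. C1 carries a methyl group, and C4 carries a five-membered ring with two oxygens. C6-C1 forms and O8-C4 forms, so a new five-membered ring closes through N2, C6, C1, C4 and O8. C6-N2 and C1-C4 each drop to a single bond.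

What could be inferred from that alone? The forecaster judged that neither group on the alkene would strongly activate the double bond. It reasoned that the barrier would be governed by the loss of conjugation in both partners and by the entropy cost of bringing two molecules together, though it was mistaken to see conjugation in partner B, whose double bond is isolated. How long should the new bonds be at the transition state? The forecaster mistook the unsubstituted C6 for the more nucleophilic end, which in a nitrone is the oxygen. It expected the ring on C4 to shield that carbon. The forecaster concluded that the carbon-carbon bond would be shorter than the carbon-oxygen bond. Where on the path should the transition state lie? The forecaster judged that it would be central, since the reaction would be nearly thermoneutral in free energy.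

Each of these claims needs its own test, and lengths are the plainest place to start. The optimised saddle point has C6-C1 at 2.11 Å at the transition state. The forecast of 2.18 Å for C6-C1 is 0.07 Å longer than the calculated value and counts as a hit. For the bond to oxygen, the same structure shows O8-C4 at 2.13 Å. The forecast of 2.30 Å for O8-C4 is 0.17 Å longer than the calculated value. What are these distances measured against? The path ends with C6-C1 at 1.55 Å at the product end of the path and O8-C4 at 1.43 Å.

A distance alone leaves open how much bonding is present, and the next measure wants a definition: by bond order is meant the Wiberg bond order in the IAO basis, by charge the IAO charge, at B3LYP-D3(BJ)/def2-SVP. The saddle point carries a bond order of 0.43 for C6-C1 at the transition state and a bond order of 0.34 for O8-C4. What of the bonds already present in the partners? That same point has a bond order of 1.34 for C6-N2, a bond order of 1.47 for C1-C4 and a bond order of 1.21 for N2-O8. How far is this along the way to the product? C6-C1 stands at 44% of its change in bond order, and O8-C4 stands at 35% of its change in bond order. On average the two forming bonds stand at 40% of their change in bond order. On the position along the path: the blind forecast that the transition state would be central does not hold: the transition state is early. Does the path pause anywhere? Along the path the bonds change in one stage.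

What does it cost to reach this structure? The terms of the account have to be fixed beforehand: unless something else is named, barriers are counted from the separated molecules and given in free energy (harmonic, 1 atm), in the gas phase, at ωB97M-V/def2-TZVP//B3LYP-D3(BJ)/def2-SVP. The price of reshaping the two molecules comes in two parts: the electronic distortion energy of partner B at B3LYP-D3(BJ)/def2-SVP in the gas phase, 10.6 kcal/mol, is smaller than that of partner A, 15.3 kcal/mol. What do the reshaped partners offer each other? The calculation finds an electronic interaction energy of -19.8 kcal/mol between the two distorted partners at the transition state at B3LYP-D3(BJ)/def2-SVP in the gas phase. The orbitals deserve a check too. Partner A has the HOMO of partner A at -6.1 eV at B3LYP-D3(BJ)/def2-SVP and the LUMO of partner A at -0.7 eV at B3LYP-D3(BJ)/def2-SVP. Partner B has the HOMO of partner B at -7.0 eV at B3LYP-D3(BJ)/def2-SVP and the LUMO of partner B at 0.3 eV at B3LYP-D3(BJ)/def2-SVP. Across the two partners, the gap from the HOMO of partner A to the LUMO of partner B at B3LYP-D3(BJ)/def2-SVP, 6.4 eV, and the gap from the HOMO of partner B to the LUMO of partner A at B3LYP-D3(BJ)/def2-SVP, 6.3 eV, are about the same.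

What lies at the end of the path? The two sides are separated by a reaction energy of -17.8 kcal/mol at ωB97M-V/def2-TZVP//B3LYP-D3(BJ)/def2-SVP in the gas phase, in free energy (harmonic, 1 atm), between the separate, relaxed molecules of the two sides. At this level the reaction runs further downhill than the nearly thermoneutral one that the forecaster expected. And the climb itself? The saddle point stands at a barrier of 6.0 kcal/mol at B3LYP-D3(BJ)/def2-SVP in the gas phase, in electronic energy, above the separated molecules. Counted as free energy, the calculation gives a barrier of 26.7 kcal/mol at ωB97M-V/def2-TZVP//B3LYP-D3(BJ)/def2-SVP in the gas phase, in free energy (harmonic, 1 atm), above the separated molecules. The blind forecast of 28.0 kcal/mol for the barrier in free energy (harmonic, 1 atm) above the separated molecules at ωB97M-V/def2-TZVP//B3LYP-D3(BJ)/def2-SVP in the gas phase lies 1.3 kcal/mol over the calculated value and counts as a hit.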